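A forecaster saw the structures of one step, the bonds that change, the level and the medium, and no number from the calculation. The step as drawn is `CCC(=O)[N-:3][N+:6](C)=[CH2:9].CS[C:2]#[CH:8]>>CCC(=O)[N:3]1[N:6](C)[CH2:9][CH:8]=[C:2]1SC`. As drawn, from left to right, this step is a 1,3-dipolar cycloaddition of an azomethine imine to an alkyne. Partner A is `[CH2:9]=[N+:6](C)[N-:3]C(=O)CC`, which bears N3, N6 and C9, and partner B is `[CH:8]#[C:2]SC`, which bears C2 and C8. Partner A carries a propanoyl group on N3, while N6 bears a methyl group and the methylene end C9. In partner B, C2 bears the methylthio group and C8 bears hydrogen. The product, `CCC(=O)[N:3]1[C:2](SC)=[CH:8][CH2:9][N:6]1C`, carries a five-membered ring. Its new bonds are C9-C8 and N3-C2.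

The forecaster reasoned that C9 would be the electrophilic end of partner A because it stands on the positively charged N6. It reasoned that N3 would be the nucleophilic end, its charge spread onto the carbonyl. The forecaster argued that sulfur would push electron density into the triple bond and leave C8 as the nucleophilic end of partner B. The forecaster concluded that the two new bonds should pair matching ends. It judged that the acyl group on N3 should temper the dipole and that an alkyne should react less readily than an alkene. Such a matched pair should still have a barrier in the ordinary range for cycloadditions. The forecaster expected charge transfer from C8 to C9 to bring the carbon-carbon contact closer than the nitrogen-carbon contact. The forecaster reasoned that turning a triple bond and a charge-separated dipole into a neutral ring should be strongly exothermic. It concluded that the saddle point should sit early with both forming bonds still long.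

The setting, unless another is named: electronic energy, ωB97M-V/def2-TZVP//B3LYP-D3(BJ)/def2-SVP, the gas phase, with a barrier measured from the separated molecules. Charges are IAO charges and bond orders are Wiberg bond orders in the IAO basis, at B3LYP-D3(BJ)/def2-SVP.

The optimised structure has C9-C8 at 2.15 Å at the transition state. The forecast of 2.15 Å for C9-C8 turned out exactly right, which counts as a hit. For the other forming bond, the same structure has N3-C2 at 2.48 Å. The forecast of 2.50 Å for N3-C2 turned out 0.02 Å too long, which counts as a hit. The ring of the product ends with C9-C8 at 1.51 Å at the product end of the path and N3-C2 at 1.42 Å.

How far have these bonds come? The saddle point has C9-C8 with a bond order of 0.33 at the transition state and N3-C2 with a bond order of 0.19. C9-C8 stands at 32% of its change in bond order, and N3-C2 stands at 17% of its change in bond order. The two forming bonds have made 25% of their change in bond order on average. On where the saddle point lies along the path, the blind forecast that the transition state would be early holds: the saddle point is early.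

Among the bonds present from the start, the same point has C9-N6 with a bond order of 1.42 at the transition state and C8-C2 with a bond order of 2.46. Across the two partners, partner A has given up 0.05 e of charge at the transition state, and partner B has taken up 0.05 e of charge at the transition state. For the frontier orbitals, the gap from the HOMO of partner B to the LUMO of partner A at B3LYP-D3(BJ)/def2-SVP, 4.5 eV, is smaller than the gap from the HOMO of partner A to the LUMO of partner B at B3LYP-D3(BJ)/def2-SVP, 5.9 eV.

Reaching the saddle point costs 11.7 kcal/mol of electronic energy to distort partner A into its transition-state shape at B3LYP-D3(BJ)/def2-SVP in the gas phase. For the alkyne partner, the cost is 8.4 kcal/mol of electronic energy to distort partner B into its transition-state shape at B3LYP-D3(BJ)/def2-SVP in the gas phase. The two distorted partners then meet with an electronic interaction energy of -14.7 kcal/mol between the two distorted partners at the transition state at B3LYP-D3(BJ)/def2-SVP in the gas phase.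

The whole step has a reaction energy that comes to -62.0 kcal/mol in electronic energy between the separate, relaxed molecules of the two sides at ωB97M-V/def2-TZVP//B3LYP-D3(BJ)/def2-SVP in the gas phase. A first figure for the climb is a barrier of 5.5 kcal/mol in electronic energy above the separated molecules at B3LYP-D3(BJ)/def2-SVP in the gas phase. The figure of this account is a barrier of 11.2 kcal/mol in electronic energy above the separated molecules at ωB97M-V/def2-TZVP//B3LYP-D3(BJ)/def2-SVP in the gas phase. The blind forecast of 17.0 kcal/mol for the barrier in electronic energy above the separated molecules at ωB97M-V/def2-TZVP//B3LYP-D3(BJ)/def2-SVP in the gas phase turned out 5.8 kcal/mol too high.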